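Look at the two molecules as drawn before you think about any energy. The first is `[OH:10][CH:6]([NH2:8])[CH3:5]`: its carbon C6 carries a hydroxyl group, an amino group, a hydrogen and the methyl carbon C5. The second is `N[C:3](=[O:2])[CH3:9]`, an amide whose carbonyl carbon C3 sits between the oxygen O2, an amino group and the methyl carbon C9. What comes out? Three molecules: `NC=O`, `C=C(N)O` and `C`.

Go through the bonds. C6-C5 breaks. H9-C5 forms, and C9-H9 breaks, so the methyl group leaves as methane with a hydrogen taken from C9. O10-H10 breaks and H10-O2 forms, so the hydroxyl hydrogen ends up on the amide oxygen. In the drawings, C6-O10 rises to a double bond, C9-C3 rises to a double bond, and C3-O2 drops to a single bond. Eight of the nine named atoms form a ring at the transition state.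

What would you say from the structures alone? A forecaster who saw no number reasoned that the hop of H10 from one oxygen to the other should be the easy motion. It expected this hydrogen to move ahead of the carbon-carbon cleavage, and it thought that the oxygen left behind would then push the methyl group out. The forecaster argued that a methyl group should be a poor leaving group and would have to seize H9 as it departs. It expected this carbon part to be the costly one and to set a barrier that would be very demanding. The forecaster concluded that the path would run in two stages through one saddle, a cheap hydrogen shift and then the expensive cleavage. It inferred that the transition state should come late, since the heavy atoms were thought to trail the hydrogen and the enol product was thought to be poorer in stability than the amide.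

Now walk the path. Two conventions come with it: barriers are counted from the complex of the two partners; unless something else is named they are given in electronic energy, in the gas phase, at B3LYP-D3(BJ)/def2-SVP, and the charges are IAO charges and the bond orders are of Wiberg's kind, in the IAO basis.

Stop where the carbon-carbon bond is the thing to watch, and keep an eye on the two hydrogens beside it: 51% into the stretch of the path in which the bonds change, the electronic energy at B3LYP-D3(BJ)/def2-SVP in the gas phase stands at 62.9 kcal/mol above the complex of the two partners; H9-C5 is 1.77 Å long (bond order 0.14), H10-O2 is 1.47 Å long (0.21), C9-H9 is 1.14 Å long (0.77), O10-H10 is 1.02 Å long (0.65), C6-C5 is 2.34 Å long (0.47).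

Where does the saddle point lie? In the calculation, the transition state comes at 62% of the stretch of the path in which the bonds change. The climb up to it amounts to a 67.7 kcal/mol barrier in electronic energy above the complex of the two partners at B3LYP-D3(BJ)/def2-SVP in the gas phase. On the same geometries the second method yields a 77.0 kcal/mol barrier in electronic energy above the complex of the two partners at ωB97M-V/def2-TZVP//B3LYP-D3(BJ)/def2-SVP in the gas phase. As for the height, the blind forecast of 72.0 kcal/mol for the barrier in electronic energy above the complex of the two partners at B3LYP-D3(BJ)/def2-SVP in the gas phase lies 4.3 kcal/mol over the calculated value. The blind forecast that the transition state would be late does not hold: judged by how far the bond changes have come, the transition state is central.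

Past the saddle, look at methane taking shape and at where H10 stands between its two oxygens: 76% into the stretch of the path in which the bonds change, the electronic energy at B3LYP-D3(BJ)/def2-SVP in the gas phase stands at 48.5 kcal/mol above the complex of the two partners; H9-C5 is 1.13 Å long (bond order 0.82), H10-O2 is 1.19 Å long (0.50), C9-H9 is 1.78 Å long (0.12), O10-H10 is 1.27 Å long (0.36), C6-C5 is 2.47 Å long (0.05).

Do the bonds of each hydrogen transfer move as a pair? For H9, along the path C9-H9 and H9-C5 change together. For H10, along the path H10-O2 and O10-H10 change together. And the carbon-carbon bond against the hydroxyl one? Here along the path C6-C5 changes before O10-H10. Concerning the sequence, the blind forecast that H10-O2 would change before C6-C5 along the path does not hold: along the path H10-O2 lags behind C6-C5. On the number of stages, the forecast that the path would run in two stages does not hold: the path has a single stage.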